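Take the drawing in front of you and read it with me: `CCO[C:9](=[CH2:4])[CH-:7][N+:5]#[C:1]C>>CCO[C:9]1=[CH:7][N:5]=[C:1](C)[CH2:4]1`. What sits on the reacting atoms? C9 carries an ethoxy group and is doubly bonded to C4, a methylene end. C7 has one hydrogen and a formal negative charge, and it stands between C9 and N5. N5 bears the formal positive charge and is triply bonded to C1, and C1 carries a methyl group.

As drawn, from left to right, this step is a 1,5-electrocyclisation of a C-vinyl nitrile ylide.

Now compare the two sides of the drawing. Which bonds have to form, and which have to break? C1-C4 forms, and no bond breaks. The new bond closes a ring of five atoms: C1, C4, C9, C7 and N5. Around that ring, C7-C9 rises to a double bond, C9-C4 drops to a single bond and C1-N5 drops to a double bond.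

Before you go on to the saddle point, one convention: the charges are IAO charges and the bond orders are of Wiberg's kind, in the IAO basis, at B3LYP-D3(BJ)/def2-SVP. So how far apart are the two ends at the saddle point? The optimised structure has C1-C4 at 2.49 Å at the transition state, and the closed ring has C1-C4 at 1.52 Å at the product end of the path. How much bond is there across that gap? The calculation finds a bond order of 0.29 for C1-C4 at the transition state, and C1-C4 has made 22% of its change in bond order. The transition state is early.

What about the bonds around the ring? You see a bond order of 1.24 for C7-C9 at the transition state and a bond order of 1.51 for C9-C4. On the nitrogen side, the same structure has a bond order of 1.94 for C1-N5 and a bond order of 1.39 for C7-N5.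

And the charge on the two joining atoms? The path starts with -0.02 e on C1 at the reactant end of the path and -0.37 e on C4. The saddle point has 0.06 e on C1 at the transition state and -0.39 e on C4.

Is there an intermediate on the way? The path runs in one stage.

How high is the climb? Here barriers are counted from the reactant at its lowest located minimum; unless something else is named they are given in electronic energy, in the gas phase, at ωB97M-V/def2-TZVP//B3LYP-D3(BJ)/def2-SVP. For this step, the barrier in electronic energy above the reactant at its lowest located minimum in the gas phase, always with the saddle point and the minima on both sides as optimised at B3LYP-D3(BJ)/def2-SVP, comes to 16.4 kcal/mol at B3LYP-D3(BJ)/def2-SVP, 16.8 kcal/mol at B3LYP/6-31G(d), 16.1 kcal/mol at B3LYP-D3(BJ)/def2-TZVP, 16.8 kcal/mol at M06-2X/6-311+G(d,p) and 14.6 kcal/mol at ωB97M-V/def2-TZVP. Does a polar continuum medium move it? Going from the gas phase to the SMD (solvation model based on density) continuum model of acetonitrile at B3LYP-D3(BJ)/def2-SVP, in electronic energy, moves the barrier, counted from the reactant at its lowest located minimum, by 0.7 kcal/mol, which counts as about the same.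

Where does the step end, then? You arrive at a reaction energy in electronic energy between the separate, relaxed molecules of the two sides at ωB97M-V/def2-TZVP//B3LYP-D3(BJ)/def2-SVP in the gas phase that comes to -48.0 kcal/mol.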